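Which bonds are made and broken in `C/[N+:9]([CH2-:7])=[CH:4]/[C:8](C)=[O:10].COC(=O)O[CH:1]=[CH2:3]>>COC(=O)O[C@@H:1]1[CH2:7][N:9](C)[C@H:4]([C:8](C)=[O:10])[CH2:3]1`, what sits at the reacting atoms, and what barrier does the calculation give for this step? The step drawn here, read from left to right, is a 1,3-dipolar cycloaddition of an azomethine ylide to an alkene. The bonds to be made are C4-C3 and C7-C1, and no bond breaks. C3-C1 drops to a single bond. In the ylide `C/[N+:9]([CH2-:7])=[CH:4]/[C:8](C)=[O:10]`, the middle atom N9 carries a formal positive charge and a methyl group. C7, bonded to N9, is a methylene end with a formal negative charge. C4, double-bonded to N9, carries one hydrogen and an acetyl group, whose carbonyl carbon is C8 and whose oxygen is O10. In the alkene `COC(=O)O[CH:1]=[CH2:3]`, C3 is a methylene end, and C1 carries one hydrogen and the oxygen of a methoxycarbonyloxy group. The product `COC(=O)O[C@@H:1]1[CH2:7][N:9](C)[C@H:4]([C:8](C)=[O:10])[CH2:3]1` is a five-membered ring of C1, C7, N9, C4 and C3 with no formal charges, in which N9 is single-bonded to C4, and C1 and C4 are stereocentres. The transition state of this step is exo, with the acetyl carbonyl group s-cis to the reacting C4-N9 double bond. Every barrier here is an electronic energy at B3LYP-D3(BJ)/def2-SVP; no structure was relaxed in a solvent model: each such model acts on the gas-phase geometries as they are; a barrier is counted from the separated molecules. For this step the calculation gives a barrier of 2.0 kcal/mol in the gas phase and of 3.7 kcal/mol in a conductor-like polarizable continuum model of acetonitrile: the change of medium shifts the barrier by +1.7 kcal/mol. Across the 168 steps counted in this class, the same change of medium shifts the barrier by +2.4 kcal/mol in the median, and by +1.6 kcal/mol to +3.5 kcal/mol in eight of ten; this step, itself counted, lies within that span. As for a further step of this class, the class's rule gives that step's barrier in the conductor-like model of acetonitrile as the one in the gas phase plus 2.4 kcal/mol, plus or minus 1.1 kcal/mol, the span's greatest distance from the median; that margin is on the change of medium alone. Taking this step as the case, 2.0 kcal/mol plus 2.4 kcal/mol is 4.4 kcal/mol; computed in the conductor-like model of acetonitrile, the barrier is 3.7 kcal/mol, and that leaves 0.7 kcal/mol, inside the margin; with nothing added the gap would be 1.7 kcal/mol.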